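`[H]/[N:4]=[C:1](O)\[C:6](O)=[CH:8]\O`

Four atoms carry every change in this step: N4, C1, C6 and C8, and at the saddle point the reacting atoms form a ring of four. The starting molecule is the open chain `[H]/[N:4]=[C:1](O)\[C:6](O)=[CH:8]\O`. In it N4 is doubly bonded to C1, C1 is singly bonded to C6, and C6 is doubly bonded to C8. Each of the three carbon atoms bears a hydroxyl group, and N4 carries one hydrogen.

What has to happen for the chain to close? The two ends of the chain are N4 and C8. The product `O[C@@H:8]1[NH:4][C:1](O)=[C:6]1O` has them joined: C8-N4 forms. C6-C8 drops to a single bond, C1-C6 rises to a double bond, and C1-N4 drops to a single bond. One new bond and three shifted bonds make up the whole step, written out as `[H]/[N:4]=[C:1](O)\[C:6](O)=[CH:8]\O>>O[C@@H:8]1[NH:4][C:1](O)=[C:6]1O`. The hydrogen stays on N4 and the three hydroxyl groups stay where they were.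

At which level were the structures found? The saddle point and the minima on both sides of it were optimised at B3LYP-D3(BJ)/def2-SVP in the gas phase. Every other level enters as a single point on those structures.

A convention is needed before any height is named: energies are given in electronic energy at B3LYP-D3(BJ)/def2-SVP in the gas phase, unless something else is named, and a barrier is counted from the minimum at the reactant end of the path.

How high is the climb to the four-membered saddle point at the level of the optimisation? The calculation gives a barrier of 54.7 kcal/mol in electronic energy above the minimum at the reactant end of the path at B3LYP-D3(BJ)/def2-SVP in the gas phase.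

What does the number become when the same functional is taken in its plain form? For the closure of the chain the calculation gives a barrier of 54.7 kcal/mol in electronic energy above the minimum at the reactant end of the path at B3LYP/def2-SVP//B3LYP-D3(BJ)/def2-SVP in the gas phase.

What do the other two functionals give for the same closure? One of them yields a barrier of 55.8 kcal/mol in electronic energy above the minimum at the reactant end of the path at M06-2X/def2-TZVP//B3LYP-D3(BJ)/def2-SVP in the gas phase. The other yields a barrier of 54.1 kcal/mol in electronic energy above the minimum at the reactant end of the path at ωB97M-V/def2-TZVP//B3LYP-D3(BJ)/def2-SVP in the gas phase.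

Where does the product end of the path lie against the reactant end? At the level of the optimisation the calculation gives a reaction energy of 35.5 kcal/mol in electronic energy between the minima at the two ends of the path at B3LYP-D3(BJ)/def2-SVP in the gas phase. The plain form of that functional gives a reaction energy of 35.1 kcal/mol in electronic energy between the minima at the two ends of the path at B3LYP/def2-SVP//B3LYP-D3(BJ)/def2-SVP in the gas phase. Then come a reaction energy of 32.1 kcal/mol in electronic energy between the minima at the two ends of the path at M06-2X/def2-TZVP//B3LYP-D3(BJ)/def2-SVP in the gas phase and a reaction energy of 31.6 kcal/mol in electronic energy between the minima at the two ends of the path at ωB97M-V/def2-TZVP//B3LYP-D3(BJ)/def2-SVP in the gas phase.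

How much does the height of the saddle point move against the level of the optimisation? According to the calculation, going from B3LYP-D3(BJ)/def2-SVP to B3LYP/def2-SVP//B3LYP-D3(BJ)/def2-SVP, in electronic energy in the gas phase, moves the barrier, counted from the minimum at the reactant end of the path, by 0.0 kcal/mol, which counts as about the same. For the last of the levels, going from B3LYP-D3(BJ)/def2-SVP to ωB97M-V/def2-TZVP//B3LYP-D3(BJ)/def2-SVP, in electronic energy in the gas phase, moves the barrier, counted from the minimum at the reactant end of the path, by 0.7 kcal/mol, which counts as about the same.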